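The bonds that have to change in `CCC[C:3](COC)=[O+:1][BH3-:7]>>CCC[C@H:3](COC)[O:1][BH2:7]` are H7-C3, which forms, and B7-H7, which breaks. As drawn, from left to right, this step is a hydride shift from boron to carbon in the Lewis adduct of a borane and a carbonyl compound. On the left, O1 carries a formal positive charge and B7 a formal negative one, and C3, with its propyl chain and its methoxymethyl group, is double-bonded to O1. On the right both charges are gone, and C3 holds the former H7 and is a stereocentre. C3-O1 drops to a single bond. B7-O1 is drawn single on both sides. So one hydrogen travels from boron to carbon, and nothing leaves the molecule.

How high is the pass for that hydrogen? Does the figure stay put when vibrations, heat and the standard state come in? Does it stay put when the level of theory changes?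

Unless something else is named, an energy here is an electronic energy at ωB97M-V/def2-TZVP on geometries from B3LYP-D3(BJ)/def2-SVP in the gas phase, and a barrier is counted from the reactant at its lowest located minimum. For H7 on its way to C3, the calculation finds a barrier in electronic energy above the reactant at its lowest located minimum at ωB97M-V/def2-TZVP//B3LYP-D3(BJ)/def2-SVP in the gas phase that comes to 15.0 kcal/mol.

Now the other kinds of energy, one at a time. Zero-point energy is the vibrational energy that a molecule keeps even in its lowest state. Counting it in, the same saddle point carries a barrier in electronic energy with zero-point energy above the reactant at its lowest located minimum at ωB97M-V/def2-TZVP//B3LYP-D3(BJ)/def2-SVP in the gas phase that comes to 14.2 kcal/mol. Enthalpy comes next, with a barrier in enthalpy above the reactant at its lowest located minimum at ωB97M-V/def2-TZVP//B3LYP-D3(BJ)/def2-SVP in the gas phase that comes to 14.0 kcal/mol. For a synthetic chemist reading the result, the next stop is free energy, with a barrier in free energy (harmonic, 1 atm) above the reactant at its lowest located minimum at ωB97M-V/def2-TZVP//B3LYP-D3(BJ)/def2-SVP in the gas phase that comes to 14.4 kcal/mol. Seen at the level of the geometries, going from electronic energy to free energy (harmonic, 1 atm) at B3LYP-D3(BJ)/def2-SVP in the gas phase moves the barrier, counted from the reactant at its lowest located minimum, by 0.6 kcal/mol, which counts as about the same. The low modes get their own treatment in a barrier in free energy (low modes after Grimme, 1 atm) above the reactant at its lowest located minimum at ωB97M-V/def2-TZVP//B3LYP-D3(BJ)/def2-SVP in the gas phase that comes to 14.5 kcal/mol. A change of standard state brings a barrier in free energy (harmonic, 1 M) above the reactant at its lowest located minimum at ωB97M-V/def2-TZVP//B3LYP-D3(BJ)/def2-SVP in the gas phase that comes to 14.4 kcal/mol. With both changes in place, the calculation reports a barrier in free energy (low modes after Grimme, 1 M) above the reactant at its lowest located minimum at ωB97M-V/def2-TZVP//B3LYP-D3(BJ)/def2-SVP in the gas phase that comes to 14.5 kcal/mol.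

What happens to the bare electronic figure when the structures stay and the method changes? The barrier in electronic energy above the reactant at its lowest located minimum in the gas phase, always with the saddle point and the minima on both sides as optimised at B3LYP-D3(BJ)/def2-SVP, comes to 17.3 kcal/mol at B3LYP-D3(BJ)/def2-SVP, 15.5 kcal/mol at PBE0-D3(BJ)/def2-TZVP, 15.3 kcal/mol at ωB97X-D/def2-TZVP and 15.0 kcal/mol at ωB97M-V/def2-TZVP. How far does each method move from the one that made the geometries? Set against B3LYP-D3(BJ)/def2-SVP, PBE0-D3(BJ)/def2-TZVP//B3LYP-D3(BJ)/def2-SVP lowers the barrier, counted from the reactant at its lowest located minimum, by 1.8 kcal/mol, both in electronic energy in the gas phase. Likewise, set against B3LYP-D3(BJ)/def2-SVP, ωB97X-D/def2-TZVP//B3LYP-D3(BJ)/def2-SVP lowers the barrier, counted from the reactant at its lowest located minimum, by 2.0 kcal/mol, both in electronic energy in the gas phase.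

Past the saddle point the path runs to the product `BO[C@H](CCC)COC`. The step has a -32.4 kcal/mol reaction energy in electronic energy between the minima at the two ends of the path at B3LYP-D3(BJ)/def2-SVP in the gas phase. The path also shows a -32.9 kcal/mol reaction energy in electronic energy between the minima at the two ends of the path at ωB97M-V/def2-TZVP//B3LYP-D3(BJ)/def2-SVP in the gas phase.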